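`CO/[C:8](=[N:5]\C)[N-:9][N+:6]#[C:2]c1ccc(Cl)cc1`

Which bonds change in this step, and how does its barrier stand within its class? A methoxy group sits on C8, a methyl group on N5 and a para-chlorophenyl group on C2 in the step `CO/[C:8](=[N:5]\C)[N-:9][N+:6]#[C:2]c1ccc(Cl)cc1>>CO[c:8]1[n:5](C)[c:2](-c2ccc(Cl)cc2)[n:6][n:9]1`. The step drawn here, read from left to right, is a ring closure of an N-imidoyl nitrile imine to a 4H-1,2,4-triazole. The reactant is an open chain: C2 is triply bonded to N6, N6 singly to N9, N9 singly to C8, and C8 doubly to N5. N6 carries a formal positive charge and N9 a formal negative charge. C2 and N5 stand at the two ends of this chain. The product is a neutral triazole, a five-membered ring of C2, N5, C8, N9 and N6 with no formal charge on any atom. The bond drawn as new is C2-N5, which closes the ring between the carbon end and the nitrogen end of the chain. Written with localised bonds, the ring has further changes: C2-N6 drops to a double bond, C8-N5 drops to a single bond, and N9-C8 rises to a double bond. N5 then bears three single bonds, to C2, C8 and its methyl group. Every structure stays as optimised in the gas phase; a solvent model changes the energy alone; all barriers rest on electronic energies from B3LYP-D3(BJ)/def2-SVP; a barrier is counted from the reactant at its lowest located minimum. For this step the calculation gives a barrier of 5.6 kcal/mol in the gas phase and of 6.8 kcal/mol in a conductor-like polarizable continuum model of acetonitrile; the shift with the change of medium is +1.2 kcal/mol. Among the steps counted for the class, 65 in all, the barrier shifts by a median of +0.9 kcal/mol, in eight of ten steps by +0.1 kcal/mol to +1.4 kcal/mol; this step, itself counted, lies within that span. Should a further step of the class come up, the barrier in the gas phase plus 0.9 kcal/mol serves as the estimate of the one in the conductor-like model of acetonitrile; the margin that goes with the estimate is 0.8 kcal/mol, the farthest that the span runs from its median; what the margin covers is the shift's spread among the counted steps, not a model's error; the margin of this class is larger than half of its median shift (0.8 kcal/mol against 0.9 kcal/mol): in eight of ten counted steps the barrier shifts the same way, by +0.1 kcal/mol at one end and +1.4 kcal/mol at the other, so the class gives the direction and not the size. This step's barrier by the rule is 5.6 kcal/mol plus 0.9 kcal/mol, which is 6.5 kcal/mol; computed in the conductor-like model of acetonitrile, the barrier is 6.8 kcal/mol; the gap, 0.3 kcal/mol, lies inside the margin; with nothing added the gap would be 1.2 kcal/mol.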